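`O=[C:1]=[CH:2]Cl.COC(=O)[CH:6]=[O:4]>>COC(=O)[C@H:6]1[C@@H:2](Cl)[C:1](=O)[O:4]1`

`O=[C:1]=[CH:2]Cl.CC(C)[CH:6]=[O:4]>>CC(C)[C@H:6]1[C@@H:2](Cl)[C:1](=O)[O:4]1`

Read from left to right, both reactions drawn here are of one class: each is a [2+2] cycloaddition of a ketene with a carbonyl compound to a beta-lactone.

The one change between the two drawings is the group on C6: a methoxycarbonyl group in the methoxycarbonyl member, an isopropyl group in the isopropyl member. C6 is the aldehyde carbon and gains a bond in the reaction, so the changed group sits directly on a reacting atom. In the methoxycarbonyl member the aldehyde is methyl glyoxylate, where C6 is joined straight to the carbonyl carbon of a methyl ester. In the isopropyl member it is isobutyraldehyde, where C6 is joined to a carbon bearing two methyl groups. Both aldehydes meet chloroketene, with C1 as the central ketene carbon, double-bonded to its oxygen and to C2, and with C2 carrying chlorine and hydrogen. The aldehyde oxygen is O4. In both reactions two bonds form, C2-C6 and C1-O4. C2-C1 drops to a single bond, and C6-O4 drops to a single bond. Each product is a four-membered ring of three carbons and one oxygen, a beta-lactone. In that ring, C2 carries the chlorine, C6 carries the group that differs, and C1 is the lactone carbonyl carbon, bonded to O4.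

For either member a barrier is the height above the separated molecules; the barriers are given in electronic energy, in the gas phase; no structure is optimised anew for either level: the geometries are those of B3LYP-D3(BJ)/def2-SVP; gaps of 1.0 kcal/mol or less are left uncalled. The barriers at B3LYP/def2-SVP are 17.0 kcal/mol for the methoxycarbonyl member and 19.2 kcal/mol for the isopropyl member, a gap of 2.2 kcal/mol with the methoxycarbonyl member as the lower. At B3LYP-D3(BJ)/def2-SVP one finds a barrier of 11.2 kcal/mol for the methoxycarbonyl member and of 13.3 kcal/mol for the isopropyl member; the gap is 2.1 kcal/mol, and the lower barrier is the methoxycarbonyl member's. Set against B3LYP/def2-SVP, B3LYP-D3(BJ)/def2-SVP moves the methoxycarbonyl member's barrier by -5.8 kcal/mol and the isopropyl member's by -5.9 kcal/mol; the gap between the two, counted as the isopropyl member's barrier less the methoxycarbonyl member's, changes from +2.2 kcal/mol to +2.1 kcal/mol, by 0.1 kcal/mol. With 461 pairs of 357 reactions of this class counted, a barrier's move has a median size of 5.6 kcal/mol, a gap's move one of 0.7 kcal/mol, and eight of ten gaps move by no more than 1.4 kcal/mol; of the 356 pairs whose gap is called at B3LYP/def2-SVP, the order at B3LYP-D3(BJ)/def2-SVP is the same in 318, the reverse in 1 and too close to call in 37; this pair is among those counted. As for a further pair of this class, the gap at B3LYP-D3(BJ)/def2-SVP is estimated as the gap at B3LYP/def2-SVP, plus or minus 1.4 kcal/mol in eight cases of ten; a barrier by itself moves by 5.6 kcal/mol in the median, at least twice as far as a gap (0.7 kcal/mol); what is counted is what the change of level does to a pair's gap, not the error of either level. This pair's own move of the gap, 0.1 kcal/mol, lies within the 1.4 kcal/mol that covers eight cases of ten; the pair's order holds: the methoxycarbonyl member has the lower barrier at B3LYP/def2-SVP and at B3LYP-D3(BJ)/def2-SVP.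

How often such an estimate holds was counted on some computed cases of the class; for further cases it may hold less often.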